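`C/[N:3]=[C:1](C)/[C:5](N)=[CH:2]/C`

As drawn, both reactants carry the same chain of four reacting atoms: the imine nitrogen N3, bearing a methyl group, is doubly bonded to C1, which bears a methyl group; C1 is joined to C5, which bears an amino group; and C5 is doubly bonded to the terminal carbon C2. In the methyl member, `C/[N:3]=[C:1](C)/[C:5](N)=[CH:2]/C`, C2 carries a methyl group, and in the hydroxy member, `C/[N:3]=[C:1](C)/[C:5](N)=[CH:2]/O`, a hydroxy group. The varied group thus sits directly on an atom that takes on a bond. C2-N3 forms and closes a ring of four atoms, giving `CC1=C(N)C(C)N1C` and `CC1=C(N)C(O)N1C`.

The forecaster reasoned that the oxygen lone pairs of the hydroxy group should feed the terminal carbon as its orbital empties toward nitrogen in the transition state. It thought that a methyl group could offer only a weak version of this support. The forecaster held that the hydroxy reactant would give up some conjugation on closing, but that part of this loss should be paid back in the ring. On balance the hydroxy member was expected to close with the lower barrier. The gap was expected to stay limited, since the forecaster judged that the cost of the four-membered ring would weigh equally on both.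

For what follows, energies are given in electronic energy at ωB97M-V/def2-TZVP//B3LYP-D3(BJ)/def2-SVP in the gas phase, unless something else is named, and a barrier is counted from the minimum at the reactant end of the path. On the order of the two barriers, the blind forecast that the hydroxy member would have the lower barrier holds: the barrier in electronic energy above the minimum at the reactant end of the path at ωB97M-V/def2-TZVP//B3LYP-D3(BJ)/def2-SVP in the gas phase for the hydroxy member, 35.7 kcal/mol, is lower than that for the methyl member, 42.7 kcal/mol. The calculation gives the difference directly: the barrier in electronic energy above the minimum at the reactant end of the path at ωB97M-V/def2-TZVP//B3LYP-D3(BJ)/def2-SVP in the gas phase of the hydroxy member lies 7.0 kcal/mol below that of the methyl member. As to its size, the blind forecast of 3.0 kcal/mol for the gap by which the hydroxy member would lie below the other, both barriers taken in electronic energy above the minimum at the reactant end of the path at ωB97M-V/def2-TZVP//B3LYP-D3(BJ)/def2-SVP in the gas phase, came out 4.0 kcal/mol too small.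

The transition states come next, starting at the bond to the substituted carbon. The calculation gives a C2-N3 distance of 2.04 Å at the transition state of the methyl member, and for the other member a C2-N3 distance of 2.01 Å at the transition state of the hydroxy member. On the position along the path, the transition state is central in both members. For the charges, by bond order is meant the Wiberg bond order in the IAO basis, by charge the IAO charge, at B3LYP-D3(BJ)/def2-SVP. At the carbon that bears the varied group, the charge on C2 at the transition state of the methyl member, -0.01 e, is more negative than that at the transition state of the hydroxy member, 0.18 e. At its partner in the new bond, the charge on N3 at the transition state of the methyl member, -0.28 e, is more positive than that at the transition state of the hydroxy member, -0.31 e. Where the step ends is the remaining question, and the calculation finds that the reaction energy in electronic energy between the minima at the two ends of the path at ωB97M-V/def2-TZVP//B3LYP-D3(BJ)/def2-SVP in the gas phase for the methyl member, 11.4 kcal/mol, is lower than that for the hydroxy member, 13.7 kcal/mol. At the level of the geometries themselves the calculation gives a barrier of 41.5 kcal/mol in electronic energy above the minimum at the reactant end of the path at B3LYP-D3(BJ)/def2-SVP in the gas phase for the methyl member. The counterpart is a barrier of 36.4 kcal/mol in electronic energy above the minimum at the reactant end of the path at B3LYP-D3(BJ)/def2-SVP in the gas phase for the hydroxy member.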